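`CO[c:1]1o[cH:6][cH:2][cH:9]1.N#C/[CH:3]=[CH:7]/Cl`

When the group on C1 of a furan ring is exchanged, how high is the barrier to its addition across one and the same alkene, and what happens to the two new bonds at the saddle point?

What do all four reactions share? The methoxy member can serve as the model: `CO[c:1]1o[cH:6][cH:2][cH:9]1.N#C/[CH:3]=[CH:7]/Cl>>CO[C@@:1]12O[C@@H:6]([CH:2]=[CH:9]1)[C@@H:3](C#N)[C@@H:7]2Cl`. The diene `CO[c:1]1[cH:9][cH:2][cH:6]o1` meets `N#C/[CH:3]=[CH:7]/Cl`, the partner in every member. Two bonds form, C1-C7 and C6-C3. C7-C3 drops to a single bond, C1-C9 and C2-C6 drop to single bonds as well, and C9-C2 rises to a double bond. The atoms C1, C9, C2, C6, C3 and C7 form a ring of six atoms at the transition state in each member. The product of the model reaction is `CO[C@:1]12[CH:9]=[CH:2][C@H:6](O1)[C@@H:3](C#N)[C@@H:7]2Cl`, in which the ring oxygen now bridges C1 and C6.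

What differs from member to member, and where does it sit? Only the group on C1 changes. That carbon is a reacting atom, the diene end of the new bond C1-C7, so the difference stands directly at the place where a bond forms. C6, on the other side of the ring oxygen, carries hydrogen in all four members. On the alkene, C7 carries the chlorine and C3 carries the cyano group. The substituted end of the diene therefore meets the chlorine-bearing carbon, and the hydrogen-bearing end meets the cyano-bearing carbon. In every product, C1 ends up bonded to its group, the bridging oxygen, C9 and C7.

The four groups fall into three kinds as drawn. The methoxy member `CO[c:1]1[cH:9][cH:2][cH:6]o1` binds its group to C1 through oxygen. The bromo member `Br[c:1]1[cH:9][cH:2][cH:6]o1` and the chloro member `Cl[c:1]1[cH:9][cH:2][cH:6]o1` place a halogen atom straight on C1 and make a pair. The ethyl member `CCc1ccco1` binds its group through carbon, in a chain of two carbons.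

How high is the climb to the saddle point? What follows is electronic energy at ωB97M-V/def2-TZVP on geometries from B3LYP-D3(BJ)/def2-SVP in the gas phase wherever nothing else is named, with each barrier counted from the separated molecules. Each member's transition state is the endo one; the exo paths are not compared here. In the calculation, the oxygen-bound group comes with a 20.1 kcal/mol barrier in electronic energy above the separated molecules at ωB97M-V/def2-TZVP//B3LYP-D3(BJ)/def2-SVP in the gas phase for the methoxy member. Within the halogen pair, the barrier in electronic energy above the separated molecules at ωB97M-V/def2-TZVP//B3LYP-D3(BJ)/def2-SVP in the gas phase for the bromo member, 21.1 kcal/mol, and that for the chloro member, 21.0 kcal/mol, are about the same. The carbon-bound group comes with a 19.5 kcal/mol barrier in electronic energy above the separated molecules at ωB97M-V/def2-TZVP//B3LYP-D3(BJ)/def2-SVP in the gas phase for the ethyl member. The computed spread amounts to a range of 1.6 kcal/mol between the lowest and the highest value of the barrier in electronic energy above the separated molecules at ωB97M-V/def2-TZVP//B3LYP-D3(BJ)/def2-SVP in the gas phase in the series.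

Now the reaction energies: what does closing the bicycle yield for each diene? The computed balance for the oxygen-bound group is a reaction energy of -16.7 kcal/mol in electronic energy between the separate, relaxed molecules of the two sides at ωB97M-V/def2-TZVP//B3LYP-D3(BJ)/def2-SVP in the gas phase for the methoxy member. The halogen pair brings a reaction energy of -15.1 kcal/mol in electronic energy between the separate, relaxed molecules of the two sides at ωB97M-V/def2-TZVP//B3LYP-D3(BJ)/def2-SVP in the gas phase for the bromo member, beside a reaction energy of -15.3 kcal/mol in electronic energy between the separate, relaxed molecules of the two sides at ωB97M-V/def2-TZVP//B3LYP-D3(BJ)/def2-SVP in the gas phase for the chloro member. The carbon-bound group ends at a reaction energy of -15.7 kcal/mol in electronic energy between the separate, relaxed molecules of the two sides at ωB97M-V/def2-TZVP//B3LYP-D3(BJ)/def2-SVP in the gas phase for the ethyl member.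

What do the two new contacts look like at the saddle point? Take C1-C7, which starts at the carbon with the varied group: in rising order of the length of C1-C7 at the transition state: the ethyl member, 2.08 Å, and the bromo member, 2.09 Å, and the chloro member, 2.09 Å, about the same; the methoxy member, 2.15 Å. Then take C6-C3, which starts at the carbon bearing hydrogen: in rising order of the length of C6-C3 at the transition state: the methoxy member, 2.10 Å; the bromo member, 2.17 Å, and the chloro member, 2.17 Å, and the ethyl member, 2.17 Å, about the same.

Distance is one measure of a forming bond, and bond order is another. The bond orders are of Wiberg's kind, in the IAO basis, at B3LYP-D3(BJ)/def2-SVP. On that measure, the two forming bonds have made 45% of their change in bond order on average at the transition state of the methoxy member. For the halogen pair, the two forming bonds have made 46% of their change in bond order on average at the transition state of the bromo member, and the two forming bonds have made 46% of their change in bond order on average at the transition state of the chloro member. Turning to the carbon-bound group, the two forming bonds have made 46% of their change in bond order on average at the transition state of the ethyl member. The transition state is central in all four members.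

How evenly do the two new bonds share the change? For the oxygen-bound group, C6-C3 and C1-C7 are about equally far along at the transition state of the methoxy member. Its figure is a synchronicity of 0.97 at the transition state of the methoxy member. The halogen pair shows a synchronicity of 0.94 at the transition state of the bromo member and a synchronicity of 0.94 at the transition state of the chloro member. The ethyl group, with carbon on C1, shows a synchronicity of 0.92 at the transition state of the ethyl member.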